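Student: How high is the barrier of this step, and how much does that number depend on the level of theory?

Tutor: Start from the bonds in `C/[N:6]=[N+:4](\C)[N-:7]c1ccc(Br)cc1.Cl[C:9]#[CH:5]>>C[N:6]1[N:4](C)[N:7](c2ccc(Br)cc2)[C:9](Cl)=[CH:5]1`: N6-C5 and N7-C9 have to form. In the drawing no bond breaks; N6-N4 drops to a single bond, and C5-C9 drops from a triple to a double bond. The step drawn here, read from left to right, is a 1,3-dipolar cycloaddition of an azimine to an alkyne.

Read the ends off the structures. C5 carries the hydrogen and bonds to N6, which carries a methyl group. C9 carries the chlorine and bonds to N7, which carries the bromophenyl ring. The ring drawn in the product has five atoms: N6, N4, N7, C9 and C5. At the saddle point the reacting atoms form a ring of five atoms.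

The saddle point and the minima on both sides were optimised at B3LYP-D3(BJ)/def2-SVP in gas phase. Every other level here is a single point on those structures. Two questions stand open. How high does the saddle point lie at each level? And how far does each of those numbers stand from the one at the level of the optimisation?

Begin with the convention: unless something else is named, an energy here is an electronic energy at B3LYP-D3(BJ)/def2-SVP in the gas phase, and a barrier is counted from the separated molecules. For this step the calculation gives a barrier in electronic energy above the separated molecules at B3LYP-D3(BJ)/def2-SVP in the gas phase that comes to 11.8 kcal/mol.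

Now the single points, one at a time. The first brings a barrier in electronic energy above the separated molecules at B3LYP/6-31G(d)//B3LYP-D3(BJ)/def2-SVP in the gas phase that comes to 19.7 kcal/mol. The second yields a barrier in electronic energy above the separated molecules at B3LYP-D3(BJ)/6-31G(d)//B3LYP-D3(BJ)/def2-SVP in the gas phase that comes to 10.6 kcal/mol. The third supplies a barrier in electronic energy above the separated molecules at B3LYP-D3(BJ)/def2-TZVP//B3LYP-D3(BJ)/def2-SVP in the gas phase that comes to 15.5 kcal/mol. The fourth has a barrier in electronic energy above the separated molecules at M06-2X/6-31G(d)//B3LYP-D3(BJ)/def2-SVP in the gas phase that comes to 13.0 kcal/mol. The fifth delivers a barrier in electronic energy above the separated molecules at PBE0-D3(BJ)/def2-SVP//B3LYP-D3(BJ)/def2-SVP in the gas phase that comes to 10.9 kcal/mol.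

Now the other end of the path, the closed ring against the two starting molecules. The step comes with a -59.1 kcal/mol reaction energy in electronic energy between the separate, relaxed molecules of the two sides at B3LYP-D3(BJ)/def2-SVP in the gas phase. The first single point brings a -50.9 kcal/mol reaction energy in electronic energy between the separate, relaxed molecules of the two sides at B3LYP/6-31G(d)//B3LYP-D3(BJ)/def2-SVP in the gas phase. The second yields a -59.4 kcal/mol reaction energy in electronic energy between the separate, relaxed molecules of the two sides at B3LYP-D3(BJ)/6-31G(d)//B3LYP-D3(BJ)/def2-SVP in the gas phase. The third supplies a -51.3 kcal/mol reaction energy in electronic energy between the separate, relaxed molecules of the two sides at B3LYP-D3(BJ)/def2-TZVP//B3LYP-D3(BJ)/def2-SVP in the gas phase. The fourth has a -63.6 kcal/mol reaction energy in electronic energy between the separate, relaxed molecules of the two sides at M06-2X/6-31G(d)//B3LYP-D3(BJ)/def2-SVP in the gas phase. The fifth delivers a -67.1 kcal/mol reaction energy in electronic energy between the separate, relaxed molecules of the two sides at PBE0-D3(BJ)/def2-SVP//B3LYP-D3(BJ)/def2-SVP in the gas phase.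

That leaves your second question, so go back to the barriers and take them in the same order. In the first case, set against B3LYP-D3(BJ)/def2-SVP, B3LYP/6-31G(d)//B3LYP-D3(BJ)/def2-SVP raises the barrier, counted from the separated molecules, by 7.9 kcal/mol, both in electronic energy in the gas phase. In the second case, set against B3LYP-D3(BJ)/def2-SVP, B3LYP-D3(BJ)/6-31G(d)//B3LYP-D3(BJ)/def2-SVP lowers the barrier, counted from the separated molecules, by 1.2 kcal/mol, both in electronic energy in the gas phase. In the third case, set against B3LYP-D3(BJ)/def2-SVP, B3LYP-D3(BJ)/def2-TZVP//B3LYP-D3(BJ)/def2-SVP raises the barrier, counted from the separated molecules, by 3.7 kcal/mol, both in electronic energy in the gas phase. In the fourth case, set against B3LYP-D3(BJ)/def2-SVP, M06-2X/6-31G(d)//B3LYP-D3(BJ)/def2-SVP raises the barrier, counted from the separated molecules, by 1.2 kcal/mol, both in electronic energy in the gas phase. In the fifth case, set against B3LYP-D3(BJ)/def2-SVP, PBE0-D3(BJ)/def2-SVP//B3LYP-D3(BJ)/def2-SVP moves the barrier, counted from the separated molecules, by 0.9 kcal/mol, which counts as about the same, both in electronic energy in the gas phase.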